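A: In this step, `c1(N(C[CH:1]=[CH2:7])C(=O)Nc2ccc(cc2)Cl)c(cc(c(-n2c(=O)n(C(F)F)c(C)n2)[c:4]1)Cl)Cl>>O=C(Nc1ccc(cc1)Cl)N1c2[c:4](c(c(Cl)cc2Cl)-n2c(=O)n(c(C)n2)C(F)F)[CH2:7][CH:1]C1`, what happens at the radical carbon, and how high is the barrier?

B: Let us read the drawing carefully. C4 is the aryl carbon with the unpaired electron. One of its neighbours on the benzene ring carries a triazolone ring, attached through nitrogen. The other neighbour carries a nitrogen that holds both the allyl group and the carbonyl of a urea, whose far side is a chlorophenyl amino group. The allyl group runs from a methylene on that nitrogen to C1 and on to the terminal methylene C7, and C1 and C7 share the double bond. The reaction is a six-membered ring closure by an aryl radical onto an allyl group. In the product, the new bond C7-C4 has formed, C7-C1 has dropped to a single bond, and C1 carries the unpaired electron.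

Two questions are open at this stage. How close are C7 and C4 in the transition state? And how much has the double bond between C7 and C1 stretched there? The allyl group in the reactant has C7-C1 of length 1.33 Å at the path's reactant end. The reacting carbons at the transition state show C7-C4 at 2.39 Å in the transition state and a C7-C1 distance of 1.34 Å in the transition state. The new ring has C7-C4 measuring 1.51 Å at the product end and a C7-C1 distance of 1.49 Å at the product end.

How high is the climb, then, and where does the step finish? For both answers, the zero is the minimum at the start of the path, with gas-phase free energy (298 K, 1 atm, low modes after Grimme). The neural network potential OrbMol v2 provided the coordinates and energies. The ring closure has a barrier of 1.5 kcal/mol. It comes with a reaction energy that comes to -40.8 kcal/mol between the minima at either end. The barrier rests on a single initial conformer. The potential was built to copy ωB97M-V/def2-TZVPD.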